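`COc1cc2c(c(C)c1OC)CC[C:1](=[O:3])[C@@H]2C.[RuH:4]<-1<-2<-3<-4<-5<-6([N](CC[NH2:6]1)S(=O)(=O)c1ccc(C)cc1)<-[cH]1[c]6([cH]2[c]5(C)[cH]3[c]41C)C`

Begin with what stays the same. On both sides of this step you see a benzene ring with methoxy groups and a methyl group, fused to a carbon ring that holds C1, and beside C1 a ring carbon with its own methyl group. On the metal side, the arene ring stays on Ru4 and the tosyl group stays on its nitrogen.

Here is the step: `COc1cc2c(c(C)c1OC)CC[C:1](=[O:3])[C@@H]2C.[RuH:4]<-1<-2<-3<-4<-5<-6([N](CC[NH2:6]1)S(=O)(=O)c1ccc(C)cc1)<-[cH]1[c]6([cH]2[c]5(C)[cH]3[c]41C)C>>COc1cc2c(c(C)c1OC)CC[C@H:1]([OH:3])[C@@H]2C.[Ru:4]1<-2<-3<-4<-5<-6(<-[c]7(C)[cH]2[c]6(C)[cH]3[c]4(C)[cH]75)[NH:6]CC[N]1S(=O)(=O)c1ccc(cc1)C`.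

Behind both geometries and energies stands OrbMol v2, a neural network potential. An arrow in the drawing shows a ligand atom that lends electrons to the metal, and arrows from neighbouring carbons stand together for one side-on hold. The two molecules lie together as one complex at the start and at the end.

What sits on the metal? At the start Ru4 carries mesitylene and a tosylated ethylenediamine. Now look at the reacting atoms in the start: H4 is bonded to Ru4, H6 is bonded to N6, which also carries a second hydrogen, and C1 is a ketone carbon with O3 as its oxygen.

Which atoms move? By the drawing, C1-H4 and O3-H6 form, and Ru4-H4 and N6-H6 break. As drawn, the step is a transfer of two hydrogens, one from ruthenium and one from nitrogen, to a carbonyl group. In the end, C1 is an alcohol carbon with a configuration fixed in the drawing, and N6 stays bonded to Ru4 with its remaining hydrogen.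

The drawing leaves questions open. Does the hydride travel ahead of the proton? A stop on the way, at an ion pair in which only the hydride has moved, is not ruled out by this method, and it would mean a second saddle point. What can you say about the shape in the first minimum and the second minimum? No bond lengths are given for the start and the end, as too few were checked.

Turn, then, to the saddle point itself. Take the bonds being made: at the saddle point C1-H4 comes to 1.25 Å, and O3-H6 reads 1.32 Å at the transition state. Take the bonds being given up: Ru4-H4 is 1.91 Å in the transition state, and N6-H6 reads 1.18 Å at the transition state. What about the atoms that stay bonded throughout? O3-C1 is 1.32 Å at the transition state, and Ru4-N6 is 2.09 Å at the saddle. What angles do the moving hydrogens make? The angle Ru4-H4-C1 measures 154° at the saddle point, and the angle N6-H6-O3 measures 167° in the transition structure. Where does that leave the travellers? The hydride still bridges metal and carbon at the transition state, nearer to carbon, while the proton is on the move.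

Now for the energies. OrbMol v2 aims to copy ωB97M-V/def2-TZVPD, and a small network trained at that level on similar steps corrected the electronic energies. The electronic energies hold no zero-point energy, while a hydrogen moves in this step. Counting starts at the starting minimum, in gas-phase electronic energy. What does the step cost? It has a 24.0 kcal/mol barrier. One conformer and arrangement of the partners was followed, and a lower one is not ruled out. And where does it finish? The end lies 10.3 kcal/mol above the start, and from there the complex faces an activation barrier of 13.7 kcal/mol for the way back.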